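Someone reading this step blind has the drawn structures and the list of changing bonds to go on. What the drawing cannot give is an energy, a distance at the saddle point, or any sense of how far each bond has moved by then. The step as drawn is `C[Se@@:8](=[O:9])[CH2:3]/[CH:6]=[CH:2]/c1cccc(Cl)c1>>C[Se:8][O:9][C@H:2](c1cccc(Cl)c1)[CH:6]=[CH2:3]`.

As drawn, from left to right, this step is a [2,3]-sigmatropic rearrangement of an allylic sulfoxide or selenoxide (the Mislow-Evans type).

Reading the left side, selenium carries a methyl group, the oxygen O9 and the methylene carbon C3. From C3 the chain runs through C6 to C2, and C2 bears an aryl ring that carries a chlorine. Reading across the arrow, C2-O9 forms and C3-Se8 breaks. C2-C6 drops to a single bond, C6-C3 rises to a double bond, and Se8-O9 drops to a single bond. The reacting atoms O9, Se8, C3, C6 and C2 form a ring of five atoms at the transition state.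

The forecaster reasoned that a single compact ring with no open intermediate should keep the barrier low. It reasoned that the aryl ring on C2 would spread out any partial positive or radical character at that carbon. The forecaster argued that the product would give up the conjugation between the aryl ring and the alkene, since the double bond would end up terminal. It concluded that the step would be only mildly downhill. The forecaster guessed a free-energy barrier from these points.

For the geometry, the forecaster thought the selenium-carbon bond long and weak to begin with. It expected C3-Se8 to be clearly stretched at the transition state. It expected C2-O9 to be still short of a full bond there. The forecaster judged that both partial bonds would be stretched by comparable fractions. It concluded that the transition state would be central.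

The calculation lets us take the two bonds in turn, beginning with the one that breaks. In the optimised structure the reactant has C3-Se8 measuring 2.04 Å at the reactant end of the path. The computed saddle point has C3-Se8 measuring 2.62 Å at the transition state. The forecast of 2.35 Å for C3-Se8 is 0.27 Å shorter than the calculated value.

The oxygen side comes next. The product has C2-O9 measuring 1.43 Å at the product end of the path, and the saddle point has C2-O9 measuring 2.14 Å at the transition state. The forecast of 2.15 Å for C2-O9 is 0.01 Å longer than the calculated value and counts as a hit. By the calculated lengths, C2-O9 is stretched by a larger fraction than C3-Se8, whereas the forecaster had expected comparable fractions.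

Distances alone leave open how far each bond has come, so the electrons need a look too. The bond orders are of Wiberg's kind, in the IAO basis and the charges are IAO charges, at B3LYP-D3(BJ)/def2-SVP. The saddle point carries a bond order of 0.31 for C2-O9 at the transition state and a bond order of 0.34 for C3-Se8. In the allyl chain the calculation has a bond order of 1.50 for C6-C3 beside a bond order of 1.41 for C2-C6. The link between selenium and oxygen stands at a bond order of 1.17 for Se8-O9.

The charges on those two atoms are worth reading across the path. The reactant shows Se8 with a charge of 1.08 e at the reactant end of the path and O9 with a charge of -0.87 e. The saddle point shows Se8 with a charge of 0.72 e at the transition state and O9 with a charge of -0.72 e.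

Now for the progress of the two main bonds. C2-O9 has made 30% of its change in bond order, and C3-Se8 has made 57% of its change in bond order. The two forming and breaking bonds have made 44% of their change in bond order on average. At the transition state, C2-O9 is less advanced than C3-Se8. The step runs with a synchronicity of 0.69 at the transition state. The blind forecast that the transition state would be central holds: the saddle point is central.

That leaves the energy of the step. Energies are given in free energy (harmonic, 1 atm) at ωB97M-V/def2-TZVP//B3LYP-D3(BJ)/def2-SVP in the gas phase, unless something else is named, and a barrier is counted from the minimum at the reactant end of the path. From one end of the path to the other the calculation has a reaction energy of -12.6 kcal/mol in free energy (harmonic, 1 atm) between the minima at the two ends of the path at ωB97M-V/def2-TZVP//B3LYP-D3(BJ)/def2-SVP in the gas phase. The climb to the saddle point is a 17.0 kcal/mol barrier in free energy (harmonic, 1 atm) above the minimum at the reactant end of the path at ωB97M-V/def2-TZVP//B3LYP-D3(BJ)/def2-SVP in the gas phase. The blind forecast of 12.0 kcal/mol for the barrier in free energy (harmonic, 1 atm) above the minimum at the reactant end of the path at ωB97M-V/def2-TZVP//B3LYP-D3(BJ)/def2-SVP in the gas phase lies 5.0 kcal/mol under the calculated value.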